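`CC(=O)/[CH:3]=[N+:8](\C)[CH2-:7].C[CH:1]=[CH2:9]>>CC(=O)[C@@H:3]1[N:8](C)[CH2:7][C@H:1](C)[CH2:9]1`

`C[N+:8](=[CH2:3])[CH2-:7].C[CH:1]=[CH2:9]>>C[N:8]1[CH2:3][CH2:9][C@H:1](C)[CH2:7]1`

Taken from left to right as drawn, each of the two reactions is a 1,3-dipolar cycloaddition of an azomethine ylide to an alkene.

Both the acetyl member and the hydrogen member share one alkene, in which C1 carries a methyl group and is double-bonded to the methylene end C9. Both also share a chain of three atoms, C3, N8 and C7, with a methyl group on N8. The left-hand side of each reaction holds two separate molecules: this alkene and the ylide, drawn with a double bond between C3 and N8, a formal positive charge on N8 and a formal negative charge on C7. The right-hand side holds one uncharged molecule, in which N8, C7, C1, C9 and C3 form a ring of five atoms. The new bonds on the right-hand side are C3-C9 and C7-C1. C9-C1 drops to a single bond, as does C3-N8, and the two formal charges are gone. The one group that is changed stands on C3, on both sides of the reaction. In the acetyl member, C3 bears an acetyl group, joined through its carbonyl carbon, and one hydrogen atom; in the hydrogen member, C3 bears two hydrogen atoms. The changed group therefore stands directly on an atom whose bonds change.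

Which member has the lower, that is the more negative, reaction energy is said only for differences above 1.0 kcal/mol; at neither level is a structure relaxed again: reactants and products stand as optimised at B3LYP-D3(BJ)/def2-SVP; one definition serves both members: right-hand side less left-hand side, taken between the separate, relaxed molecules of the two sides; the four reaction energies are electronic energies, computed for the gas phase. At B3LYP/def2-SVP the reaction energy of the acetyl member is -45.2 kcal/mol and that of the hydrogen member -63.3 kcal/mol: a difference of 18.1 kcal/mol, and the hydrogen member lies lower. For the reaction energy at B3LYP-D3(BJ)/def2-SVP the calculation returns -53.1 kcal/mol for the acetyl member and -69.1 kcal/mol for the hydrogen member: the hydrogen member is lower in reaction energy by 16.0 kcal/mol. The difference, the hydrogen member's reaction energy less the acetyl member's, is itself a reaction energy: that of a formal exchange, the hydrogen member's reaction run forwards and the acetyl member's run backwards. The shifts from B3LYP/def2-SVP to B3LYP-D3(BJ)/def2-SVP are -7.9 kcal/mol (the acetyl member) and -5.8 kcal/mol (the hydrogen member); the difference reads -18.1 kcal/mol at B3LYP/def2-SVP and -16.0 kcal/mol at B3LYP-D3(BJ)/def2-SVP and so changes by 2.1 kcal/mol. From 487 reactions of this class 603 pairs were formed and counted: by size, reaction energies shift by 7.7 kcal/mol in the median and differences change by 0.8 kcal/mol; eight in ten differences change by no more than 1.4 kcal/mol; a lower member can be named at B3LYP/def2-SVP in 487 pairs: at B3LYP-D3(BJ)/def2-SVP the same member is lower in 442, the other in 2, and the call is too close in 43; this pair is one of the pairs counted for the class. In the case of one more pair from this class, take the difference as it stands at B3LYP/def2-SVP and use that value at B3LYP-D3(BJ)/def2-SVP: eight pairs out of ten stay within 1.4 kcal/mol; of the 487 ranked pairs the ranking survives in 442; single reaction energies are shifted at least twice as much, 7.7 kcal/mol against 0.8 kcal/mol in the median; what is measured is the change of level, not the error of either level. For this pair the rule is off by 2.1 kcal/mol, a miss outside the 1.4 kcal/mol that covers eight pairs in ten; and the hydrogen member keeps the lower reaction energy from B3LYP/def2-SVP to B3LYP-D3(BJ)/def2-SVP.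

How often such an estimate holds was counted on some computed cases of the class; for further cases it may hold less often.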